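Two bonds have to be made in `FC(F)[C:4]#[N+:2][S-:9].C/[N:1]=[CH:7]/CC(F)(F)F>>C[N:1]1[S:9][N:2]=[C:4](C(F)F)[C@H:7]1CC(F)(F)F`: C4-C7 and S9-N1. What else changes in the drawing? On the left, C4-N2 is drawn as a triple bond, and on the right as a double bond. C7-N1 drops to a single bond. Where do the atoms end up? N1, S9, N2, C4 and C7 make a five-membered ring, with the methyl group on N1, the difluoromethyl group on C4 and, on C7, a methylene carrying a trifluoromethyl group. The formal charges that N2 and S9 carry on the left are gone on the right.

As drawn, from left to right, this step is a 1,3-dipolar cycloaddition of a nitrile sulfide to an imine. This way round is computed here as a rival to the other one; whether partners of these two kinds take it in an experiment is not said here.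

Now you want energies, and where do they come from? The saddle point and the minima on both sides were optimised at B3LYP-D3(BJ)/def2-SVP, and M06-2X/def2-TZVP and ωB97X-D/def2-TZVP are single points on those structures. You can put two questions to this step. How high is its barrier? And how far does that number differ from level to level? Unless something else is named, an energy here is an electronic energy at B3LYP-D3(BJ)/def2-SVP in the gas phase, and a barrier is counted from the separated molecules.

Take the shifts ahead of the barriers themselves. Going from B3LYP-D3(BJ)/def2-SVP to M06-2X/def2-TZVP//B3LYP-D3(BJ)/def2-SVP, in electronic energy in the gas phase, raises the barrier, counted from the separated molecules, by 7.9 kcal/mol. And the other single-point level? Going from B3LYP-D3(BJ)/def2-SVP to ωB97X-D/def2-TZVP//B3LYP-D3(BJ)/def2-SVP, in electronic energy in the gas phase, raises the barrier, counted from the separated molecules, by 8.3 kcal/mol.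

Now for the barriers, in the same order. You begin from a barrier of 6.0 kcal/mol in electronic energy above the separated molecules at B3LYP-D3(BJ)/def2-SVP in the gas phase. Your second number is a barrier of 13.9 kcal/mol in electronic energy above the separated molecules at M06-2X/def2-TZVP//B3LYP-D3(BJ)/def2-SVP in the gas phase. Your third is a barrier of 14.3 kcal/mol in electronic energy above the separated molecules at ωB97X-D/def2-TZVP//B3LYP-D3(BJ)/def2-SVP in the gas phase.

And how do the two ends of the path stand? You begin here from a reaction energy in electronic energy between the separate, relaxed molecules of the two sides at B3LYP-D3(BJ)/def2-SVP in the gas phase that comes to -37.3 kcal/mol. The second calculation brings a reaction energy in electronic energy between the separate, relaxed molecules of the two sides at M06-2X/def2-TZVP//B3LYP-D3(BJ)/def2-SVP in the gas phase that comes to -40.7 kcal/mol. The third brings a reaction energy in electronic energy between the separate, relaxed molecules of the two sides at ωB97X-D/def2-TZVP//B3LYP-D3(BJ)/def2-SVP in the gas phase that comes to -41.1 kcal/mol.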